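On the three-nitrogen chain of `C/[N:3]=[N+:7](\C)[N-:6]c1c(F)c(F)c(F)c(F)c1F`, each atom carries one group: a methyl group on N3, a methyl group on the central N7, and a pentafluorophenyl group on N6. The chain is drawn with a double bond between N3 and N7, a formal positive charge on N7 and a formal negative charge on N6. N6 is joined directly to a carbon of the benzene ring, and both ring neighbours of that carbon bear fluorine, as do the remaining ring carbons. The other molecule, `[CH:5]#[CH:1]`, is ethyne: C5 and C1 are joined by a triple bond and each carries one hydrogen atom, so neither reacting carbon bears a substituent. The whole change is `C/[N:3]=[N+:7](\C)[N-:6]c1c(F)c(F)c(F)c(F)c1F.[CH:5]#[CH:1]>>C[N:3]1[N:7](C)[N:6](c2c(F)c(F)c(F)c(F)c2F)[CH:1]=[CH:5]1`. As drawn, from left to right, this step is a 1,3-dipolar cycloaddition of an azimine to an alkyne.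

The two ends of the nitrogen chain, N3 and N6, are the atoms that take up the alkyne. N3-C5 forms at one end of the chain, and N6-C1 forms at the other. These are the two new bonds, and each joins a nitrogen to a carbon. The two carbons are alike as drawn, while the two nitrogen ends differ in their groups: methyl on N3, pentafluorophenyl on N6. N3-N7 drops to a single bond. C5-C1, a triple bond in ethyne, stands as a double bond in the product. N7-N6 is drawn as a single bond on both sides, and no bond breaks as drawn.

The product, `C[N:3]1[N:7](C)[N:6](c2c(F)c(F)c(F)c(F)c2F)[CH:1]=[CH:5]1`, is a five-membered ring of three nitrogen atoms and two carbon atoms, and it carries no formal charges as drawn. The three nitrogens stand in an unbroken row, and each still bears its group from the chain: methyl on N3 and N7, pentafluorophenyl on N6. C1 and C5 complete the ring, each with its one hydrogen atom.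

Along the path between these two ends, N3, N7, N6, C1 and C5 are the reacting atoms, and at the saddle point they form a ring of five atoms.

How far a bond has come means the share that it has made of its change in Wiberg bond order between the path's two ends; energies are electronic, at B3LYP-D3(BJ)/def2-SVP, in the gas phase, counted from the complex of the two partners. 16.0 kcal/mol up to the saddle point, -48.8 kcal/mol from end to end of the path. At the saddle point N3-C5 measures 2.04 Å (bond order 0.40) and N6-C1 measures 2.20 Å (bond order 0.32). The 158 steps of its class, computed alike, have a median of 30% for how far the two forming bonds have come at the saddle point, and eight of ten lie between 28% and 32%; here it is 33% on the mean: this step lies at the upper edge of that span, within a point of its end. Of these steps the half with a reaction energy of -51.5 kcal/mol or under has its saddle points at a median of 29%, the other half at 30%: within a point of each other: in this class the two halves do not part; this step is of the less downhill half. Beside two other classes computed alike, from the most downhill on, each with its median reaction energy and the median of how far the bonds have come at its saddle points: this step's own class, 158 steps: -51.5 kcal/mol, 30%; 2,117 steps of the kind a Claisen-type [3,3]-sigmatropic rearrangement of an allyl vinyl or allyl aryl ether, sulfide or amine: -16.3 kcal/mol, 44%; 509 steps of the kind a Cope rearrangement: -2.0 kcal/mol, 49%. Within 2 points of the median of this step's class: there lie eight of ten or more of its steps, and so much a next step of the class has to allow for.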